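`C/N=[CH:3]\[O:7][CH:5]=O`

Groups at the reacting atoms, as drawn: C3 carries one hydrogen and a double bond to a nitrogen bearing a methyl group, O7 bridges C3 and C5, and C5 is a formyl carbon holding H5 and a carbonyl oxygen. The step as a whole: `C/N=[CH:3]\[O:7][CH:5]=O>>CN=[CH2:3].O=[C:5]=[O:7]`. This step is classed by the bonds that change in it: a carbon-hydrogen bond forms, a carbon-hydrogen bond breaks, a carbon-oxygen bond breaks and a carbon-oxygen single bond becomes a double bond; the other members are steps that start from one molecule, taken from two public data sets and computed anew, that share this pattern. Membership goes by the changing bonds and by which of them share an atom, not by what else the molecule bears; the largest member has 9 non-hydrogen atoms.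

The reactant is a single open-chain molecule, an imine carbon joined through O7 to a formyl group. H5 is the atom that changes partners: C5-H5 breaks and C3-H5 forms, with H5 going across to the imine carbon. C3-O7 breaks as well, and that cuts the chain in two between C3 and O7. O7-C5 rises to a double bond. At the saddle point C3, O7, C5 and H5 make up the ring of four reacting atoms. Two molecules come out. One is carbon dioxide, where C5 bears two double-bonded oxygens and no hydrogen. The other is an imine with a methyl group on nitrogen and C3 as a methylene end, carrying the former H5 and its original hydrogen.

Both barriers are electronic energies in the gas phase, counted from the minimum at the reactant end of the path, on geometries from B3LYP-D3(BJ)/def2-SVP. The barrier of this step: 53.9 kcal/mol at B3LYP-D3(BJ)/def2-SVP; 58.8 kcal/mol at ωB97M-V/def2-TZVP; the move, +4.9 kcal/mol. Eight of ten of the 64 steps of its class computed alike show a move between +1.3 kcal/mol and +4.9 kcal/mol, with a median of +2.5 kcal/mol: this step lies at the upper edge of that span. What carries over to a next step computed alike is the barrier at B3LYP-D3(BJ)/def2-SVP plus the class's median, with an allowance of 2.4 kcal/mol, as an estimate of the barrier at ωB97M-V/def2-TZVP: the sum lay that near in eight of ten or more of the steps counted. On this step itself the barrier at B3LYP-D3(BJ)/def2-SVP lies 4.9 kcal/mol from the one at ωB97M-V/def2-TZVP; the median added brings it to 56.4 kcal/mol, 2.4 kcal/mol away: within the allowance. This step belongs to the 64 steps counted.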